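`CO[C:8]1=[C:10](C)[C@H:3]2[CH:9]=[C:11](C(F)(F)F)[C@@H:6]1[C:7](=O)[O:4]2`

Notes to self, the one with the bridge. C3 and C6 are the two bridgehead carbons, each with one hydrogen. C6 carries the carbonyl carbon C7 and C3 carries the oxygen O4, so C7 and O4 form a two-atom bridge between them. Next to C6 stand C8, with the methoxy group, and C11, with the trifluoromethyl group. Next to C3 stand C10, with the methyl group, and C9, with a hydrogen. C8 is double-bonded to C10, and C9 to C11.

The step as drawn: `CO[C:8]1=[C:10](C)[C@H:3]2[CH:9]=[C:11](C(F)(F)F)[C@@H:6]1[C:7](=O)[O:4]2>>O=[C:7]=[O:4].CO[c:8]1[cH:6][c:11](C(F)(F)F)[cH:9][cH:3][c:10]1C`. As drawn, from left to right, this step is a retro-Diels-Alder loss of carbon dioxide from the bicyclic adduct of a 2-pyrone and an alkyne. C6-C7 and C3-O4 break. C7, O4 and the carbonyl oxygen leave as carbon dioxide, and the six carbons C3, C9, C11, C6, C8 and C10 end up as the benzene ring.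

The forecaster argued that the new benzene ring and the release of carbon dioxide would drive the step and would hold the barrier down. The forecaster thought the step pericyclic, so it expected a single transition state with no intermediate. The forecaster reasoned that C3-O4 would be the weaker bond and that O4 could hold a developing negative charge. It expected the effects of the methoxy group on C8 and the trifluoromethyl group on C11 to partly cancel. It therefore expected C3-O4 to run ahead of C6-C7 at the transition state. The forecaster judged that the stabilised products would keep the transition state from being late, and that the geometry would sit roughly midway, a central transition state.

Now along the path. First the convention: barriers are counted from the minimum at the reactant end of the path; unless something else is named they are given in electronic energy, in the gas phase, at B3LYP-D3(BJ)/def2-SVP. Bond orders are Wiberg bond orders in the IAO basis and charges are IAO charges.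

Watch C6-C7 and C3-O4: 5% into the stretch of the path in which the bonds change, the electronic energy at B3LYP-D3(BJ)/def2-SVP in the gas phase stands at 5.5 kcal/mol above the minimum at the reactant end of the path; C6-C7 is 1.57 Å long (bond order 0.87), C3-O4 is 1.60 Å long (0.78).

Where is the transition state? The transition state lies at 32% of the stretch of the path in which the bonds change. How high is it? The calculation gives a 16.4 kcal/mol barrier in electronic energy above the minimum at the reactant end of the path at ωB97M-V/def2-TZVP//B3LYP-D3(BJ)/def2-SVP in the gas phase. The path's own profile has a 12.2 kcal/mol barrier in electronic energy above the minimum at the reactant end of the path at B3LYP-D3(BJ)/def2-SVP in the gas phase. The blind forecast of 27.0 kcal/mol for the barrier in electronic energy above the minimum at the reactant end of the path at B3LYP-D3(BJ)/def2-SVP in the gas phase lies 14.8 kcal/mol over the calculated value. As for position along the way, the blind forecast that the transition state would be central does not hold: judged by how far the bond changes have come at the transition state, 35% on average (under 40% early, over 60% late), the transition state is early; the per cent of the stretch says where it lies on the way, which is another measure.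

Do C3-O4 and C6-C7 change together or one after the other? The blind forecast that C3-O4 would change before C6-C7 along the path holds: along the path C6-C7 lags behind C3-O4. For the two bonds separately, C3-O4 reaches half of its change at 33% of the stretch of the path in which the bonds change, and C6-C7 reaches half of its change at 55% of that stretch. The blind forecast that the path would run in one stage holds: the path has a single stage.

Now C6-C7 and C3-O4 once more: 96% into the stretch of the path in which the bonds change, the electronic energy at B3LYP-D3(BJ)/def2-SVP in the gas phase stands at 25.5 kcal/mol below the minimum at the reactant end of the path; C6-C7 is 2.34 Å long (bond order 0.09), C3-O4 is 2.42 Å long (0.02). At 96% of that stretch the path is not yet at its end: the energy there lies 29.4 kcal/mol above the minimum at the product end of the path. The whole step has a -54.9 kcal/mol reaction energy in electronic energy between the minima at the two ends of the path at B3LYP-D3(BJ)/def2-SVP in the gas phase.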